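I start with the drawings. In the ylide `C/[N+:8]([CH2-:6])=[CH:4]/c1ccc(F)cc1` the carbon C4 carries a 4-fluorophenyl ring, and in the ylide `C/[N+:8]([CH2-:6])=[CH:4]/[C:7](C)=[O:10]` the same carbon carries an acetyl group. The rest is shared: a methyl on N8, a bare methylene end at C6, and the same partner, bromoacetylene, `Br[C:5]#[CH:1]`. For the aryl case the reaction as drawn is `C/[N+:8]([CH2-:6])=[CH:4]/c1ccc(F)cc1.Br[C:5]#[CH:1]>>C[N:8]1[CH2:6][C:5](Br)=[CH:1][C@@H:4]1c1ccc(F)cc1`, and for the acetyl case it is `C/[N+:8]([CH2-:6])=[CH:4]/[C:7](C)=[O:10].Br[C:5]#[CH:1]>>C[N:8]1[CH2:6][C:5](Br)=[CH:1][C@H:4]1[C:7](C)=[O:10]`. In both, C4-C1 forms, C6-C5 forms, and a five-membered ring closes. C4 gains a new bond in this reaction. The changed group sits right on a reacting atom.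

The forecaster reasoned that the ylide would push electrons into the alkyne. The forecaster expected the 4-fluorophenyl ring to spread the negative charge only moderately and to keep the ylide reactive. The forecaster expected the acetyl group to draw charge onto O10 and to settle the separated ylide. That gain would have to be given back as C4 changes shape on the way to the transition state, and the ylide's filled orbital would sit lower and give a weaker push into the alkyne. The aryl ring should give up less on that path. The forecaster concluded that the 4-fluorophenyl member would have the lower barrier. The forecaster guessed a size for the gap as well.

The setting, unless another is named: electronic energy, ωB97M-V/def2-TZVP//B3LYP-D3(BJ)/def2-SVP, the gas phase, with a barrier measured from the separated molecules. On the order of the two members, the blind forecast that the 4-fluorophenyl member would have the lower barrier holds: the barrier in electronic energy above the separated molecules at ωB97M-V/def2-TZVP//B3LYP-D3(BJ)/def2-SVP in the gas phase for the 4-fluorophenyl member, 0.5 kcal/mol, is lower than that for the acetyl member, 5.1 kcal/mol. The blind forecast of 2.5 kcal/mol for the gap by which the 4-fluorophenyl member would lie below the other, both barriers taken in electronic energy above the separated molecules at ωB97M-V/def2-TZVP//B3LYP-D3(BJ)/def2-SVP in the gas phase, came out 2.1 kcal/mol too small. With the group on C4 as the one change in the structures, the barrier in electronic energy above the separated molecules at ωB97M-V/def2-TZVP//B3LYP-D3(BJ)/def2-SVP in the gas phase of the 4-fluorophenyl member lies 4.6 kcal/mol below that of the acetyl member.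

Next come the two transition states themselves. The bond orders are of Wiberg's kind, in the IAO basis, at B3LYP-D3(BJ)/def2-SVP. Placed on the path from ylide to ring, the transition state is early in both members. The acetyl member's transition state has the s-cis shape at the carbonyl group on C4. Two new bonds are at stake: C4-C1 on the carbon with the changed group, and C6-C5 at the other end of the ylide. Taking the aryl case on its own, at the transition state of the 4-fluorophenyl member, C6-C5 and C4-C1 are about equally far along. Setting the acetyl case beside it, the two members are about the same in the mean share of their change in bond order that the two forming bonds have made, the share of its change in bond order that C4-C1 has made, the share of its change in bond order that C6-C5 has made and the synchronicity, all at the transition state.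

The step ends at the ring products, `C[N:8]1[CH2:6][C:5](Br)=[CH:1][C@@H:4]1c1ccc(F)cc1` and `C[C:7](=[O:10])[C@@H:4]1[CH:1]=[C:5](Br)[CH2:6][N:8]1C`, with bromine on C5 and the varied group still on C4. For that end of the path, the reaction energy in electronic energy between the separate, relaxed molecules of the two sides at ωB97M-V/def2-TZVP//B3LYP-D3(BJ)/def2-SVP in the gas phase for the acetyl member, -78.1 kcal/mol, is higher than that for the 4-fluorophenyl member, -93.1 kcal/mol. Back at the barriers, for the level of the geometries, the barrier in electronic energy above the separated molecules at B3LYP-D3(BJ)/def2-SVP in the gas phase for the acetyl member, 1.8 kcal/mol, is higher than that for the 4-fluorophenyl member, -1.6 kcal/mol.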